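`CC(=O)[CH:2]=[N+:7]=[N-:5].CC[C:6]#[C:1]C>>CC[C:6]1=[C:1](C)[C@H:2](C(C)=O)[N:7]=[N:5]1`

`C[CH:2]=[N+:7]=[N-:5].CC[C:6]#[C:1]C>>CC[C:6]1=[C:1](C)[C@H:2](C)[N:7]=[N:5]1`

The two reactions shown share their class: either one, taken from left to right as drawn, is a 1,3-dipolar cycloaddition of a diazo compound to an alkyne.

Both reactions take the same alkyne, `C[C:1]#[C:6]CC`, with a methyl group on C1 and an ethyl group on C6, and both take a diazo compound with a hydrogen on C2. The opening reaction is the acetyl member, the next one the methyl member. On the left-hand side of the acetyl member stand the alkyne and `CC(=O)[CH:2]=[N+:7]=[N-:5]`; on the left-hand side of the methyl member stand the alkyne and `C[CH:2]=[N+:7]=[N-:5]`. Each diazo compound has the chain C2, N7, N5, with a formal plus charge on N7 and a formal minus charge on N5. On the right-hand side stands one molecule with no formal charges: `CC[C:6]1=[C:1](C)[C@H:2](C(C)=O)[N:7]=[N:5]1` for the acetyl member and `CC[C:6]1=[C:1](C)[C@H:2](C)[N:7]=[N:5]1` for the methyl member. Its new bonds are C2-C1 and N5-C6, which close a ring of five atoms: C1, C2, N7, N5 and C6. C2-N7 drops to a single bond, and the triple bond C1-C6 is a double bond on the right-hand side. No bond is gone outright. The one group that changes stands on C2: an acetyl group in the acetyl member, a methyl group in the methyl member. C2 is an atom whose bonds change: on the left-hand side it is the diazo carbon, on the right-hand side a ring carbon carrying that group and a hydrogen.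

The four reaction energies are electronic energies, computed for the gas phase; at neither level is a structure relaxed again: reactants and products stand as optimised at B3LYP-D3(BJ)/def2-SVP; which member has the lower, that is the more negative, reaction energy is said only for differences above 1.0 kcal/mol; one definition serves both members: right-hand side less left-hand side, taken between the separate, relaxed molecules of the two sides. The acetyl member's reaction energy at B3LYP/def2-SVP amounts to -39.1 kcal/mol, the methyl member's to -47.8 kcal/mol, so that the methyl member lies 8.7 kcal/mol lower. For the reaction energy at B3LYP-D3(BJ)/def2-SVP the calculation returns -46.6 kcal/mol for the acetyl member and -55.1 kcal/mol for the methyl member; the difference comes to 8.5 kcal/mol, and the lower value belongs to the methyl member. Subtracting the acetyl member's reaction energy from the methyl member's gives the energy of a formal exchange: the methyl member's reaction forwards, the acetyl member's backwards. As the level changes, the acetyl member's reaction energy shifts by -7.5 kcal/mol, the methyl member's by -7.3 kcal/mol; the difference was -8.7 kcal/mol and becomes -8.5 kcal/mol: a change of 0.2 kcal/mol. From 491 reactions of this class 566 pairs were formed and counted: the median shift of a reaction energy is 6.8 kcal/mol in size, the median change of a difference 0.8 kcal/mol; eight in ten differences change by 1.6 kcal/mol or less; for the 415 pairs that can be ranked at B3LYP/def2-SVP, the ranking at B3LYP-D3(BJ)/def2-SVP is the same in 372, reversed in 7 and too close to call in 36; this pair was itself counted for the class. If a further pair from the class is to be judged, the difference at B3LYP-D3(BJ)/def2-SVP can be put equal to the one at B3LYP/def2-SVP, a rule that is off by 1.6 kcal/mol or less eight times out of ten; the ranking is kept in 372 of 415 ranked pairs; one reaction energy alone shifts by 6.8 kcal/mol in the median, at least double the 0.8 kcal/mol of a difference; the accuracy of either level is not what these counts test. This pair's own difference changes by 0.2 kcal/mol between the two settings, within the rule's 1.6 kcal/mol; and the methyl member keeps the lower reaction energy from B3LYP/def2-SVP to B3LYP-D3(BJ)/def2-SVP.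

How often such an estimate holds was counted on some computed cases of the class; for further cases it may hold less often.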